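Groups first. In `CCC[C:9]1=[C:2](C(F)(F)F)[CH2:1][S:7](=O)(=O)[CH2:3]1` the propyl group sits on C9 and the trifluoromethyl group on C2, and those two carbons share the drawn ring double bond. Neither carbon touches sulfur. C9 has the methylene C3 as its neighbour, C2 has the methylene C1, and S7 with its two oxygens closes the five-membered ring between C1 and C3. The full step, for reference: `CCC[C:9]1=[C:2](C(F)(F)F)[CH2:1][S:7](=O)(=O)[CH2:3]1>>CCC[C:9]([C:2](C(F)(F)F)=[CH2:1])=[CH2:3].O=[S:7]=O`. The step drawn here, read from left to right, is a cheletropic loss of sulfur dioxide from a 3-sulfolene to a diene. Bookkeeping: C1-S7 and C3-S7 break, C1-C2 and C9-C3 rise to double bonds, and C2-C9 drops to a single bond.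

The forecaster pictured one fairly symmetric transition state with both carbon-sulfur bonds stretched. It reasoned that the substituents would act only indirectly on those bonds. The propyl group was expected to be a spectator. The trifluoromethyl group was expected to ease the climb slightly. It reasoned that the two neighbouring groups should stand nearly eclipsed in the reactant and that ring opening should relieve some of that. It argued that the product diene should miss part of its conjugation because its two inner substituents would keep it from flattening. It judged that the step should cost electronic energy because two strong carbon-sulfur bonds would be traded for one extra carbon-carbon pi bond plus the gain in sulfur-oxygen bonding.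

Now the energies. The level is ωB97M-V/def2-TZVP//B3LYP-D3(BJ)/def2-SVP in the gas phase and the energies are given in electronic energy, unless something else is named; a barrier is counted from the reactant at its lowest located minimum. The calculation finds a 35.0 kcal/mol barrier in electronic energy above the reactant at its lowest located minimum at ωB97M-V/def2-TZVP//B3LYP-D3(BJ)/def2-SVP in the gas phase. On the height of the climb, the blind forecast of 33.0 kcal/mol for the barrier in electronic energy above the reactant at its lowest located minimum at ωB97M-V/def2-TZVP//B3LYP-D3(BJ)/def2-SVP in the gas phase lies 2.0 kcal/mol under the calculated value and counts as a hit.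

Next, walk through the kinds of energy for this same saddle point. With vibrational zero-point terms included, the step has a 32.9 kcal/mol barrier in electronic energy with zero-point energy above the reactant at its lowest located minimum at ωB97M-V/def2-TZVP//B3LYP-D3(BJ)/def2-SVP in the gas phase. The enthalpy entry is a 33.3 kcal/mol barrier in enthalpy above the reactant at its lowest located minimum at ωB97M-V/def2-TZVP//B3LYP-D3(BJ)/def2-SVP in the gas phase. Note for later: the activation quantity that enters a rate expression is the gap between the transition state and the reactant with heat and entropy terms counted in. Here the step has a 32.4 kcal/mol barrier in free energy (harmonic, 1 atm) above the reactant at its lowest located minimum at ωB97M-V/def2-TZVP//B3LYP-D3(BJ)/def2-SVP in the gas phase. Switching the standard state gives a 32.4 kcal/mol barrier in free energy (harmonic, 1 M) above the reactant at its lowest located minimum at ωB97M-V/def2-TZVP//B3LYP-D3(BJ)/def2-SVP in the gas phase. The Grimme treatment of low modes gives a 32.4 kcal/mol barrier in free energy (low modes after Grimme, 1 atm) above the reactant at its lowest located minimum at ωB97M-V/def2-TZVP//B3LYP-D3(BJ)/def2-SVP in the gas phase. Using that treatment with the other standard state gives a 32.4 kcal/mol barrier in free energy (low modes after Grimme, 1 M) above the reactant at its lowest located minimum at ωB97M-V/def2-TZVP//B3LYP-D3(BJ)/def2-SVP in the gas phase.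

Now keep the geometries and swap the method. Side by side, the barrier in electronic energy above the reactant at its lowest located minimum in the gas phase, always with the saddle point and the minima on both sides as optimised at B3LYP-D3(BJ)/def2-SVP, comes to 21.3 kcal/mol at B3LYP-D3(BJ)/def2-SVP, 29.1 kcal/mol at PBE0-D3(BJ)/def2-SVP, 34.1 kcal/mol at PBE0-D3(BJ)/def2-TZVP and 35.0 kcal/mol at ωB97M-V/def2-TZVP. Set against B3LYP-D3(BJ)/def2-SVP, PBE0-D3(BJ)/def2-SVP//B3LYP-D3(BJ)/def2-SVP raises the barrier, counted from the reactant at its lowest located minimum, by 7.8 kcal/mol, both in electronic energy in the gas phase. Set against B3LYP-D3(BJ)/def2-SVP, PBE0-D3(BJ)/def2-TZVP//B3LYP-D3(BJ)/def2-SVP raises the barrier, counted from the reactant at its lowest located minimum, by 12.8 kcal/mol, both in electronic energy in the gas phase.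

Continuum solvent comes next, with two models for each of two solvents. Going from the gas phase to a conductor-like polarizable continuum model of acetonitrile at B3LYP-D3(BJ)/def2-SVP, in electronic energy, raises the barrier, counted from the reactant at its lowest located minimum, by 1.4 kcal/mol, and going from the gas phase to the SMD (solvation model based on density) continuum model of acetonitrile at B3LYP-D3(BJ)/def2-SVP, in electronic energy, raises the barrier, counted from the reactant at its lowest located minimum, by 1.8 kcal/mol. Then the second solvent. Going from the gas phase to a conductor-like polarizable continuum model of toluene at B3LYP-D3(BJ)/def2-SVP, in electronic energy, moves the barrier, counted from the reactant at its lowest located minimum, by 0.9 kcal/mol, which counts as about the same, and going from the gas phase to the SMD (solvation model based on density) continuum model of toluene at B3LYP-D3(BJ)/def2-SVP, in electronic energy, moves the barrier, counted from the reactant at its lowest located minimum, by 1.0 kcal/mol, which counts as about the same.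

Finally, where the step leads. The path closes with a reaction energy in electronic energy between the minima at the two ends of the path at ωB97M-V/def2-TZVP//B3LYP-D3(BJ)/def2-SVP in the gas phase that comes to 14.9 kcal/mol. The geometry's own method reports a reaction energy in electronic energy between the minima at the two ends of the path at B3LYP-D3(BJ)/def2-SVP in the gas phase that comes to 2.4 kcal/mol. Full separation brings a reaction energy in electronic energy between the separate, relaxed molecules of the two sides at ωB97M-V/def2-TZVP//B3LYP-D3(BJ)/def2-SVP in the gas phase that comes to 18.4 kcal/mol. The blind forecast of 15.0 kcal/mol for the reaction energy in electronic energy between the separate, relaxed molecules of the two sides at ωB97M-V/def2-TZVP//B3LYP-D3(BJ)/def2-SVP in the gas phase lies 3.4 kcal/mol under the calculated value.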